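`c1ccc([C:4]#[N+:7][CH2-:5])cc1.FC(F)(F)OC[C:8]#[CH:9]`

Two bonds have to be made, C4-C9 and C5-C8, and the drawing breaks none: `c1ccc([C:4]#[N+:7][CH2-:5])cc1.FC(F)(F)OC[C:8]#[CH:9]>>FC(F)(F)OC[C:8]1=[CH:9][C:4](c2ccccc2)=[N:7][CH2:5]1`. The step drawn here, read from left to right, is a 1,3-dipolar cycloaddition of a nitrile ylide to an alkyne. Take nothing on trust and read the atoms one at a time. C4 carries the phenyl ring and is joined to N7 by a triple bond. N7 bears the formal positive charge and is bonded to C5, a methylene end with the formal negative charge. On the other partner, C9 is the terminal alkyne carbon with its hydrogen, and C8 carries the side chain that reaches the trifluoromethyl group by way of an oxygen. C8 and C9 share a triple bond on the left of the arrow and a double bond on the right, and so do C4 and N7. The new ring has five members and holds one nitrogen. Follow the labels around it: C8, C9, C4, N7, C5, and back to C8. C4 and C5 are the two ends of the three-atom chain, and each finds one alkyne carbon as its partner. The side chain therefore stands on the ring carbon bonded to C5, and the hydrogen on the ring carbon bonded to C4.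

So much can be read off the drawing. What it leaves open needs numbers, and numbers need conventions: barriers are counted from the complex of the two partners; unless something else is named they are given in electronic energy, in the gas phase, at B3LYP-D3(BJ)/def2-SVP. By bond order is meant the Wiberg bond order in the IAO basis, by charge the IAO charge.

Where do C4 and C9 stand, and C5 and C8, at the opening of the stretch in which these bonds change? At 2% of the stretch of the path in which the bonds change the electronic energy at B3LYP-D3(BJ)/def2-SVP in the gas phase is 4.2 kcal/mol above the complex of the two partners, with C4-C9 at 2.66 Å (bond order 0.08), C5-C8 at 2.99 Å (0.06). What barrier stands in the way of C4-C9 and C5-C8? The calculation gives a barrier of 5.8 kcal/mol in electronic energy above the complex of the two partners at B3LYP-D3(BJ)/def2-SVP in the gas phase. Beside it stands a barrier of 7.9 kcal/mol in electronic energy above the complex of the two partners at ωB97M-V/def2-TZVP//B3LYP-D3(BJ)/def2-SVP in the gas phase. Where on the stretch for C4-C9 and C5-C8 does the transition state lie? The transition state lies at 28% of the stretch of the path in which the bonds change. And how far has the making of C4-C9 and C5-C8 come at that saddle point? The two forming bonds have made 17% of their change in bond order at the transition state, on average: by that measure (under 40% early, over 60% late) it is early; where it lies on the way, in per cent of the stretch, is another measure. The path runs in one stage.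

A sceptic still wants to see both bonds checked. Do C4-C9 and C5-C8 move as a pair, or does one wait for the other? Along the path C4-C9 and C5-C8 change together. At what point of the stretch does each of them pass the midpoint of its change? C4-C9 reaches half of its change at 53% of the stretch of the path in which the bonds change, and C5-C8 reaches half of its change at 56% of that stretch.

How far apart do C4 and C9 stand, and C5 and C8, at the other side of that stretch? At 98% of the stretch of the path in which the bonds change the electronic energy at B3LYP-D3(BJ)/def2-SVP in the gas phase is 63.8 kcal/mol below the complex of the two partners, with C4-C9 at 1.64 Å (bond order 1.00), C5-C8 at 1.59 Å (0.96). At 98% of that stretch the path is not yet at its end: the energy there lies 28.6 kcal/mol above the minimum at the product end of the path. The step has a reaction energy of -92.4 kcal/mol in electronic energy between the minima at the two ends of the path at B3LYP-D3(BJ)/def2-SVP in the gas phase.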